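`O=[c:2]1[o:4][n:9][c:1](-[c:3]2ccc(-c3ncco3)nc2)[o:5]1>>O=[C:2]=[O:4].c1coc(-c2cc[c:3]([N:9]=[C:1]=[O:5])cn2)n1`

`CC(=O)N(C)c1cc[c:3](-[c:1]2[n:9][o:4][c:2](=O)[o:5]2)cn1>>CC(=O)N(C)c1cc[c:3]([N:9]=[C:1]=[O:5])cn1.O=[C:2]=[O:4]`

Each of the two reactions drawn here, read from left to right, is a loss of carbon dioxide from a dioxazolone to an isocyanate (the Lossen type).

The single change between the two structures is the group on the pyridine ring: an oxazole ring joined through its carbon between oxygen and nitrogen in the oxazol-2-yl member, a nitrogen carrying one acetyl and one methyl in the acetyl(methyl)amino member. Everything else is drawn alike, labels included. Each reactant is a pyridine with a five-membered dioxazolone ring on C3. Going round that ring: C1, O5, C2, O4, N9, back to C1. C1 is the ring atom bonded to C3; C2 carries the exocyclic carbonyl oxygen.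

For both members, the bond changes as drawn: C3-C1 breaks, N9-O4 breaks, C2-O5 breaks, and C3-N9 forms. C1-O5 rises to a double bond, and O4-C2 rises to a double bond. Note to self: C3 starts on C1 and ends on N9.

Where the changed group sits: on neither an atom that gains or loses a bond nor a neighbour of one. Its pyridine carbon is next to the ring nitrogen and three ring bonds from C3, whichever way round you count. Products: carbon dioxide, made of C2, O4 and the carbonyl oxygen, plus a pyridyl isocyanate with the chain C3, N9, C1, O5 and the changed group still in its place.

The kind of energy and the level stay the same throughout: electronic energy, at B3LYP-D3(BJ)/def2-SVP; the two barriers have the same kind of zero: the reactant at its lowest located minimum; no structure is optimised anew in the solvent model: the geometries are the gas-phase ones; which barrier is the lower is said only for gaps over 1.0 kcal/mol.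

The barriers in the gas phase are 42.0 kcal/mol for the oxazol-2-yl member and 41.3 kcal/mol for the acetyl(methyl)amino member; the gap, 0.7 kcal/mol, is too close to call.

In a conductor-like polarizable continuum model of acetonitrile one finds a barrier of 41.9 kcal/mol for the oxazol-2-yl member and of 40.8 kcal/mol for the acetyl(methyl)amino member: the two lie 1.1 kcal/mol apart, and the acetyl(methyl)amino member has the lower barrier.

The barriers move by -0.1 kcal/mol for the oxazol-2-yl member and by -0.5 kcal/mol for the acetyl(methyl)amino member between the gas phase and the conductor-like model of acetonitrile; the acetyl(methyl)amino member's barrier less the oxazol-2-yl member's makes a gap of -0.7 kcal/mol before the change and of -1.1 kcal/mol after, a move of 0.4 kcal/mol.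

For the 269 pairs counted in this class, which 190 reactions make up, the sizes of the moves have these medians: 0.7 kcal/mol for a barrier, 0.4 kcal/mol for a gap; for eight of ten gaps the move is 0.9 kcal/mol or less; taken over the 63 pairs whose gap is called in the gas phase: the same order in the conductor-like model of acetonitrile in 51, the other order in none, too close to call in 12; the class's count takes in this pair too.

With a further pair of the class in view, the estimate of the gap in the conductor-like model of acetonitrile is the gap in the gas phase, to within 0.9 kcal/mol in eight cases of ten; the barriers themselves move somewhat further: 0.7 kcal/mol in the median against 0.4 kcal/mol, less than twice as far; what is counted is what the change of medium does to a pair's gap, not the error of the continuum model.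

Worked on this pair: a move of 0.4 kcal/mol, within the allowance of 0.9 kcal/mol; the order of the two is too close to call in the gas phase and called in the conductor-like model of acetonitrile, with the acetyl(methyl)amino member the lower.

How often such an estimate holds was counted on some computed cases of the class; for further cases it may hold less often.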